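The forecaster thought at once of a cycloaddition in one passage, a four-carbon chain adding across a ring double bond. I follow that reasoning before I look at any number.

I start with the drawing. Partner A is `[CH2:4]=[CH:2]/[CH:1]=[CH:7]/Cl`, which bears C1, C2, C4 and C7, and partner B is `O=C1[CH:6]=[CH:9]C(=O)C(Br)=C1`, which bears C6 and C9. The chlorine stands on C7. C4 is the methylene end of the chain. In the ring of partner B, the bromine stands on the other double bond, away from C6 and C9. Each of C6 and C9 is joined to a carbonyl carbon. Two bonds form: C4-C6 forms and C7-C9 forms. C2-C1 rises to a double bond, while C1-C7, C2-C4 and C6-C9 drop to single bonds. The whole change reads `Cl/[CH:7]=[CH:1]/[CH:2]=[CH2:4].O=C1C=C(Br)C(=O)[CH:9]=[CH:6]1>>O=C1C=C(Br)C(=O)[C@H:9]2[C@H:7](Cl)[CH:1]=[CH:2][CH2:4][C@@H:6]12`.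

Now the forecast. The forecaster reasoned that the two carbonyl groups next to the reacting double bond should make the ring compound a strongly activated, electron-poor partner. It reasoned that the bromine would pull still more electron density away. The chlorine was expected to deactivate the chain mildly and to polarise it. The forecaster concluded that the barrier should come out moderate.

On the lengths, the forecaster argued that the chlorine on C7 would get in the way of C9. It also reasoned that donation from chlorine should put the larger frontier coefficient on C4. The forecaster inferred that C4-C6 should be the shorter of the two new bonds at the saddle point and C7-C9 the longer one.

On the look of the saddle point, the forecaster judged that so activated a partner should let the top be reached with both new bonds still long. It expected an early transition state.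

I go to the calculation, geometry first. The reacting atoms form a ring of six atoms at the exo saddle point, and the vibrational analysis shows a single imaginary frequency of 427i cm-1. I take the methylene end. The optimised structure has a C4-C6 distance of 2.13 Å at the transition state. For this bond, the forecast of 2.15 Å for C4-C6 is 0.02 Å longer than the calculated value and counts as a hit. Then the chlorine-bearing end. There I find a C7-C9 distance of 2.37 Å. The forecast of 2.38 Å for C7-C9 is 0.01 Å longer than the calculated value and counts as a hit.

How far have the bonds come? A convention is needed: the charges are IAO charges and the bond orders are of Wiberg's kind, in the IAO basis, at B3LYP-D3(BJ)/def2-SVP. With that set, C4-C6 stands at 41% of its change in bond order at the transition state, and C7-C9 stands at 30% of its change in bond order. The average is the next thing I want: on average the two forming bonds stand at 36% of their change in bond order. On the position of the saddle point along the path, the blind forecast that the transition state would be early holds: this is an early transition state.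

Does charge move between the two molecules? In the computed structure, partner A has given up 0.17 e of charge at the transition state.

Now the energy. I fix the convention before anything else: energies are given in electronic energy with zero-point energy at ωB97M-V/def2-TZVP//B3LYP-D3(BJ)/def2-SVP in the gas phase, unless something else is named, and a barrier is counted from the separated molecules. What does the geometry cost? At the level of the geometry, the 20.3 kcal/mol of electronic energy to distort partner A, the 10.3 kcal/mol of electronic energy to distort partner B and the electronic interaction energy of -21.1 kcal/mol between them add up to the barrier of 9.5 kcal/mol in electronic energy above the separated molecules at B3LYP-D3(BJ)/def2-SVP in the gas phase.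

Then the height that the forecast was about. The climb comes out as an 18.5 kcal/mol barrier in electronic energy with zero-point energy above the separated molecules at ωB97M-V/def2-TZVP//B3LYP-D3(BJ)/def2-SVP in the gas phase. Set against that value, the blind forecast of 17.0 kcal/mol for the barrier in electronic energy with zero-point energy above the separated molecules at ωB97M-V/def2-TZVP//B3LYP-D3(BJ)/def2-SVP in the gas phase lies 1.5 kcal/mol under the calculated value and counts as a hit.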